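`CCC[S@:1](=O)[O:4][C:3](C)(C)[C:5]#[CH:7]`

A: The ring in which the bonds change has five atoms, S1, O4, C3, C5 and C7, and the step as drawn is `CCC[S@:1](=O)[O:4][C:3](C)(C)[C:5]#[CH:7]>>CCC[S:1](=O)([CH:7]=[C:5]=[C:3](C)C)=[O:4]`. As drawn, from left to right, this step is a [2,3] rearrangement of a propargyl sulfinate to an allenyl sulfone.

B: Read the left side for me. What sits on those atoms?

A: S1 carries the propyl chain, a doubly bonded oxygen outside the ring, and O4. O4 links sulfur to C3, which bears two methyl groups and C5. C5 is triply bonded to C7, and C7 carries one hydrogen.

B: Then which bonds have to form, and which have to break?

A: C7-S1 forms, and C3-O4 breaks. Three ring bonds change as well in the drawing. C5-C3 rises to a double bond, O4-S1 rises to a double bond, and C7-C5 drops to a double bond.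

B: How long are the two main bonds at the saddle point?

A: The path starts with C3-O4 measuring 1.45 Å at the reactant end of the path. The saddle point has 2.38 Å for C7-S1 and 1.94 Å for C3-O4 at the transition state, and the path ends with C7-S1 measuring 1.81 Å at the product end of the path.

B: How far has each of them come in bond order?

A: Bond orders are Wiberg bond orders in the IAO basis and charges are IAO charges, at B3LYP-D3(BJ)/def2-SVP. At the transition state, C7-S1 is less advanced than C3-O4. In numbers, C7-S1 stands at 36% of its change in bond order at the transition state, and C3-O4 stands at 55% of its change in bond order.

B: And the three other ring bonds?

A: The saddle point has a bond order of 1.30 for C5-C3, a bond order of 0.96 for O4-S1 and a bond order of 2.43 for C7-C5.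

B: Does C3 build up charge as its bond to oxygen stretches?

A: The calculation has a charge of 0.23 e on C3 at the reactant end of the path and then a charge of 0.21 e on C3 at the transition state.

B: What about the two atoms at the other end of that stretching bond and the forming one?

A: O4 shows a charge of -0.58 e on O4 at the reactant end of the path and then a charge of -0.75 e on O4 at the transition state. S1 shows a charge of 1.22 e on S1 at the reactant end of the path and then a charge of 1.44 e on S1 at the transition state.

B: Where does this structure lie between the two ends?

A: This is a central transition state, and on average the two forming and breaking bonds stand at 45% of their change in bond order at the transition state.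

B: Is there any intermediate on the way?

A: Along the path the bonds change in one stage, with a synchronicity of 0.80 at the transition state.

B: How high is the climb?

A: Unless something else is named, barriers are counted from the reactant at its lowest located minimum and given in free energy (low modes after Grimme, 1 M), in the gas phase, at ωB97M-V/def2-TZVP//B3LYP-D3(BJ)/def2-SVP. The calculation gives a barrier of 30.3 kcal/mol at ωB97M-V/def2-TZVP//B3LYP-D3(BJ)/def2-SVP in the gas phase, in free energy (low modes after Grimme, 1 M), above the reactant at its lowest located minimum.

B: And where does the step end?

A: The step closes with a -12.6 kcal/mol reaction energy at ωB97M-V/def2-TZVP//B3LYP-D3(BJ)/def2-SVP in the gas phase, in free energy (low modes after Grimme, 1 M), between the reactant and the product, each at its lowest located minimum.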